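`[H]/N=[C:8](/[C:2](=C)[CH:9]=C)[N:4](C)O`

On C8 sit three things: an imine nitrogen with its hydrogen, the nitrogen N4, and the carbon C2. N4 carries a methyl group and a hydroxyl group, so it is a hydroxylamine nitrogen bound to the imine carbon. C2, next door, carries a methylene end through a double bond and the vinyl group through C9. C9 is the inner carbon of that vinyl group, and N4 and C9 are the two ends of the chain N4, C8, C2, C9.

The reaction as drawn is `[H]/N=[C:8](/[C:2](=C)[CH:9]=C)[N:4](C)O>>C=[CH:9][N:4](C)O.C=[C:2]=[C:8]=N`.

Read from left to right, this splits the molecule into two pieces. N4 ends up on C9, which gives a vinyl group on a nitrogen that still carries its methyl and hydroxyl groups. What stays behind is a chain of four heavy atoms: the methylene end, C2, C8 and the imine nitrogen, joined by double bonds all the way along. On the bond list, N4-C9 forms, C2-C9 breaks and N4-C8 breaks, while C8-C2 rises to a double bond. The methylene end stays on C2, and the imine nitrogen stays on C8. The reacting atoms N4, C8, C2 and C9 form a ring of four atoms at the transition state. The drawings pose a plain question: how does N4 get from C8 to C9, and what does that cost?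

The forecaster reasoned that a four-centre arrangement would be costly to reach. It reasoned that the products would be markedly less stable than the conjugated reactant, with one of them a high-energy cumulene. The step should then be strongly endothermic, and its transition state should look like the products and lie late on the path. On sequence, the forecaster expected N4-C8 to loosen first. The imine nitrogen on C8 was thought to ease the electron demand at C8 as N4 left. N4 would then swing over to C9, with N4-C9 trailing the N4-C8 cleavage. Only after that migration should C2-C9 rupture and release the two fragments. That would make one transition state on a path with two recognizable stages, migration and then scission. The forecaster concluded that the four-centre geometry, the poorly stabilized cumulene and the energy cost of the step would fix the barrier.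

Put the drawings away now and follow the path from the reactant end. Barriers are counted from the minimum at the reactant end of the path; unless something else is named they are given in electronic energy, in the gas phase, at B3LYP-D3(BJ)/def2-SVP. The bond orders are of Wiberg's kind, in the IAO basis and the charges are IAO charges. Three bonds are worth watching: the new one between N4 and C9, and the two that go, C2-C9 and N4-C8.

At 1% of the stretch of the path in which the bonds change the electronic energy at B3LYP-D3(BJ)/def2-SVP in the gas phase is 29.8 kcal/mol above the minimum at the reactant end of the path, with N4-C9 at 2.28 Å (bond order 0.06), C2-C9 at 1.51 Å (1.01), N4-C8 at 1.42 Å (1.00).

Where, then, is the top of the climb? The transition state comes at 48% of the stretch of the path in which the bonds change. Reaching that saddle point takes a barrier in electronic energy above the minimum at the reactant end of the path at B3LYP-D3(BJ)/def2-SVP in the gas phase that comes to 87.9 kcal/mol. The same saddle point carries a barrier in electronic energy above the minimum at the reactant end of the path at ωB97M-V/def2-TZVP//B3LYP-D3(BJ)/def2-SVP in the gas phase that comes to 90.8 kcal/mol. On the height, the blind forecast of 46.0 kcal/mol for the barrier in electronic energy above the minimum at the reactant end of the path at B3LYP-D3(BJ)/def2-SVP in the gas phase was 41.9 kcal/mol too low. For its place on the path, the blind forecast that the transition state would be late does not hold: judged by how far the bond changes have come, the transition state is central.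

Do the three bonds change together or one after the other? Each has its own mark along the stretch. N4-C9 reaches half of its change at 36% of the stretch of the path in which the bonds change. C2-C9 reaches half of its change at 46% of that stretch. N4-C8 reaches half of its change at 73% of that stretch. The saddle point itself gives a second view of the same bonds: at the transition state, N4-C9 is further along than N4-C8, and at the transition state, C2-C9 is further along than N4-C8. Along the path C2-C9 changes before N4-C8. So the blind forecast that C2-C9 would break only after the migration does not hold. The two bonds at N4 come next: the blind forecast that N4-C8 would change before N4-C9 along the path does not hold: along the path N4-C9 changes before N4-C8. The forecast that the path would run in two stages does not hold: along the path the bonds change in one stage.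

One more look at the same three bonds, at the far edge of the stretch.

At 100% of the stretch of the path in which the bonds change the electronic energy at B3LYP-D3(BJ)/def2-SVP in the gas phase is 63.7 kcal/mol above the minimum at the reactant end of the path, with N4-C9 at 1.39 Å (bond order 1.08), C2-C9 at 2.85 Å (0.01), N4-C8 at 2.23 Å (0.13). At 100% of that stretch the path is not yet at its end: the energy there lies 22.0 kcal/mol above the minimum at the product end of the path. The whole step carries a reaction energy in electronic energy between the minima at the two ends of the path at B3LYP-D3(BJ)/def2-SVP in the gas phase that comes to 41.7 kcal/mol.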